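`C=C/[CH:1]=[CH:3]\[CH:9]=[CH:5]/[CH2:2]c1ccc(F)cc1`

One group changes, and nothing else. On C2, one structure, `C=C/[CH:1]=[CH:3]\[CH:9]=[CH:5]/[CH2:2]c1ccc(F)cc1`, carries a 4-fluorophenyl group, and the other, `C=C/[CH:1]=[CH:3]\[CH:9]=[CH:5]/[CH2:2]C(F)F`, carries a difluoromethyl group. In the first, the atom bonded to C2 is a carbon of a benzene ring. In the second, it is a carbon bearing two fluorines and one hydrogen. I write out the step for one member: `C=C/[CH:1]=[CH:3]\[CH:9]=[CH:5]/[CH2:2]c1ccc(F)cc1>>C=C[CH2:1]/[CH:3]=[CH:9]\[CH:5]=[CH:2]\c1ccc(F)cc1`.

Now I read it. H2 leaves C2 and lands on C1. H2-C2 breaks and H2-C1 forms. Along the chain between these two carbons, C2-C5 rises to a double bond, C5-C9 drops to a single bond, C9-C3 rises to a double bond and C3-C1 drops to a single bond. C2 starts as a methylene carbon. C1 ends as one, still carrying the vinyl end.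

I place the change now. The group sits directly on a reacting atom. C2 gives up H2 and takes on a double bond to C5. That settles the structure, and the questions are open. How high is the barrier in each member? How long are the two partial bonds to H2 at the saddle point? What charge sits on C2 there? Where does the step end?

I need energies now. What follows is electronic energy at ωB97M-V/def2-TZVP on geometries from B3LYP-D3(BJ)/def2-SVP in the gas phase wherever nothing else is named, with each barrier counted from the reactant at its lowest located minimum. The barrier comes next. From the 4-fluorophenyl member to the difluoromethyl member the barrier in electronic energy above the reactant at its lowest located minimum at ωB97M-V/def2-TZVP//B3LYP-D3(BJ)/def2-SVP in the gas phase goes up by 3.7 kcal/mol, from 39.0 kcal/mol to 42.7 kcal/mol.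

On to the saddle points, and I fix the terms before I read them. By bond order is meant the Wiberg bond order in the IAO basis, by charge the IAO charge, at B3LYP-D3(BJ)/def2-SVP.

The group stands on C2. The bond to ask about is H2-C2, and I read it beside H2-C1. I take the 4-fluorophenyl member now. In its optimised structure, H2-C2 at the transition state of the 4-fluorophenyl member, 1.42 Å, is shorter than H2-C1, 1.48 Å. Then the difluoromethyl member. Here H2-C1 at the transition state of the difluoromethyl member, 1.46 Å, and H2-C2, 1.43 Å, are about the same. I stay with this member for one further point: H2-C2 and H2-C1 are about equally far along at the transition state of the difluoromethyl member.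

I set the two members side by side. Across the pair, the two members are about the same in the H2-C1 distance, the H2-C2 distance, the charge on H2 and the charge on C1, all at the transition state. As for the place of the saddle point on the path, the transition state is central in both members.

I turn to C2 itself, the carbon with the group. The charge on C2 at the transition state of the difluoromethyl member, -0.23 e, is more negative than that at the transition state of the 4-fluorophenyl member, -0.20 e.

Now the end of the step. The former H2 sits on C1, and C2 is joined to C5 by a double bond. The reaction energy in electronic energy between the separate, relaxed molecules of the two sides at ωB97M-V/def2-TZVP//B3LYP-D3(BJ)/def2-SVP in the gas phase for the 4-fluorophenyl member, 0.5 kcal/mol, is lower than that for the difluoromethyl member, 4.6 kcal/mol.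

One pair of barriers remains. The barrier in electronic energy above the reactant at its lowest located minimum at B3LYP-D3(BJ)/def2-SVP in the gas phase for the 4-fluorophenyl member, 35.9 kcal/mol, is lower than that for the difluoromethyl member, 40.3 kcal/mol.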